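Question: for the addition `C[CH-:5][NH+:1]=[O:4].[C-:6]#[O+:7]>>C[CH:5]1[C:6](=[O:7])[O:4][NH:1]1`, what would one forecast from the structures alone for the barrier, for the lengths of the two forming bonds and for the position of the transition state, and what does the calculation give for each?

The forecaster thought of a ring-forming addition in which one carbon atom would bond to both ends of a three-atom unit. It mistook the carbon end of that unit for the carbanion-like and nucleophilic terminus, though in a nitrone such as this the nucleophilic end is the oxygen, and it reasoned that the oxygen end should be the more electronegative one. The forecaster argued that the supposedly nucleophilic carbon and the acceptor orbital of the small molecule should suit each other. It therefore expected the carbon-carbon contact to be the tighter of the two at the saddle point, and it expected the carbon-oxygen contact to be the more stretched one. On the energy, the forecaster reasoned that the small molecule would be a poor partner, since its strong multiple bond should be costly to disturb. It also thought that both molecules would have to be distorted to close the small ring, and that the ring compound would be only mildly stabilised. From this the forecaster expected a high barrier. It pictured both new bonds roughly midway between complex and ring, which would make the transition state central.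

Now the structures and the calculation. To fix the names, partner A is `C[CH-:5][NH+:1]=[O:4]`, which bears N1, O4 and C5, and partner B is `[C-:6]#[O+:7]`, which bears C6 and O7. As drawn, C5-C6 forms and C6-O4 forms, both to the same carbon atom. The product `C[CH:5]1[NH:1][O:4][C:6]1=[O:7]` is a ring of four atoms with the carbonyl oxygen O7 outside it, and the methyl group stays on C5. At the saddle point the reacting atoms likewise form a ring of four atoms.

Geometry comes before energy. The optimised saddle point has C5-C6 at 2.15 Å at the transition state. The forecast of 2.05 Å for C5-C6 is 0.10 Å shorter than the calculated value and counts as a hit. The other contact of C6 in the same structure shows C6-O4 at 1.75 Å. On that distance, the forecast of 2.30 Å for C6-O4 is 0.55 Å longer than the calculated value. The guess that the carbon-carbon contact would be the tighter of the two does not hold. For scale, the ring compound has C5-C6 at 1.53 Å at the product end of the path and C6-O4 at 1.37 Å.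

The next question is how far the bonding has come, and a word on the measures is needed: the charges are IAO charges and the bond orders are of Wiberg's kind, in the IAO basis, at B3LYP-D3(BJ)/def2-SVP. By that measure C5-C6 has covered 42% of the way to its product bond order at the transition state, and C6-O4 has covered 53% of the way to its product bond order. On average the two forming bonds stand at 47% of their change in bond order. Where this leaves the saddle point on the way from complex to ring: the blind forecast that the transition state would be central holds: this is a central transition state.

What remains is the height of the climb. The convention is this: what follows is electronic energy at M06-2X/def2-TZVP on geometries from B3LYP-D3(BJ)/def2-SVP in the gas phase wherever nothing else is named, with each barrier counted from the complex of the two partners. A look at the cost of deformation comes next, and the 38.0 kcal/mol of electronic energy to distort partner A, the 0.8 kcal/mol of electronic energy to distort partner B and the electronic interaction energy of -14.3 kcal/mol between them add up to the barrier of 24.5 kcal/mol in electronic energy above the separated molecules at B3LYP-D3(BJ)/def2-SVP in the gas phase. From the complex, the calculation finds a barrier of 32.3 kcal/mol in electronic energy above the complex of the two partners at M06-2X/def2-TZVP//B3LYP-D3(BJ)/def2-SVP in the gas phase. The blind forecast of 33.0 kcal/mol for the barrier in electronic energy above the complex of the two partners at M06-2X/def2-TZVP//B3LYP-D3(BJ)/def2-SVP in the gas phase lies 0.7 kcal/mol over the calculated value and counts as a hit.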